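`C/[CH:2]=[N+:1](/C)[O-:9].FC(F)(F)OC[C:5]#[CH:6]`

The ring to watch is C2, N1, O9, C6 and C5, five atoms closed in the product of this step: `C/[CH:2]=[N+:1](/C)[O-:9].FC(F)(F)OC[C:5]#[CH:6]>>C[C@H:2]1[N:1](C)[O:9][CH:6]=[C:5]1COC(F)(F)F`. As drawn, from left to right, this step is a 1,3-dipolar cycloaddition of a nitrone to an alkyne. Note to self, left side: the nitrone carries its formal charges on neighbouring atoms, plus on N1 and minus on O9, and N1 is double-bonded to C2. Methyl groups stand on C2 and on N1. The other molecule is a terminal alkyne, with C5-C6 drawn as a triple bond. C6 is the end carbon and bears a hydrogen. C5 is the inner carbon and bears a methylene group, whose oxygen links it to a trifluoromethyl group. On the right stands one neutral molecule, a five-membered ring in which one oxygen and one nitrogen are bonded to each other. Two bonds form: C2-C5 joins the nitrone carbon to the inner alkyne carbon, and O9-C6 joins the nitrone oxygen to the end carbon of the alkyne. C2-N1 drops to a single bond. C5-C6 is drawn as a double bond on the right. C2 now has four different groups, and the drawing gives it one fixed configuration. The formal charges on N1 and O9 are gone. Both reaction energies are differences between the separate, relaxed molecules of the two sides, product side less reactant side; everything here is at B3LYP-D3(BJ)/def2-SVP in the gas phase, the geometries and harmonic frequencies too; in this class two molecules become one; each species counts as an ideal gas at 1 atm, 298.15 K. The correction of this step is +18.3 kcal/mol: its reaction energy is -53.1 kcal/mol in electronic energy and -34.8 kcal/mol in free energy. By itself the entropy term is +15.1 kcal/mol: of two molecules' translation and rotation only one molecule's is left in the product; the remaining +3.2 kcal/mol of the correction comes from zero-point energy and thermal enthalpy. Across all classes, over 22,021 computed steps in which two molecules become one (none larger than 28 non-hydrogen atoms), the correction has a median of +18.1 kcal/mol, and four in five lie between +16.1 kcal/mol and +19.7 kcal/mol; a step of an unknown class can go by this: add 18.1 kcal/mol to its electronic reaction energy, give or take 2.0 kcal/mol. The margin is too narrow for some kinds of joining, though, whose correction is only about 15 kcal/mol. Set apart as this class, 422 counted steps show a median correction of +16.9 kcal/mol, with +15.4 kcal/mol to +18.3 kcal/mol for four in five; this step lies at the upper end of that range. The reaction energy in free energy of a further step of this class is estimated by its electronic reaction energy plus 16.9 kcal/mol, the margin being 1.5 kcal/mol, that range's farthest reach from its median; such a margin covers the correction alone and says nothing of how accurate either reaction energy is. For this step the coarser estimate is -35.0 kcal/mol, the computed value -34.8 kcal/mol: 0.2 kcal/mol away, inside the coarser rule's margin of 2.0 kcal/mol. With the class's median instead, -53.1 kcal/mol plus 16.9 kcal/mol makes -36.2 kcal/mol, 1.4 kcal/mol away from the computed -34.8 kcal/mol, inside the class's margin of 1.5 kcal/mol; on this step the rule by the count of molecules is the closer of the two.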